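Student: How high is the barrier for this step, and how much does that number depend on the level of theory?

Tutor: Let us begin with the bonds, in the step as drawn, `CC(C)/[CH:2]=[S+:4]/[O-:3].C/[CH:8]=[CH:7]\c1ccoc1>>CC(C)[C@@H:2]1[S:4][O:3][C@@H:7](c2ccoc2)[C@H:8]1C`. Two bonds form, C2-C8 and O3-C7. C2-S4 drops to a single bond, and C8-C7 drops to a single bond. On the left, S4 carries a formal positive charge and O3 a formal negative one; on the right, both charges are gone. C2, S4, O3, C7 and C8 now stand in a ring of five atoms, with the isopropyl group on C2, the methyl group on C8 and the furan ring on C7.

The step drawn here, read from left to right, is a 1,3-dipolar cycloaddition of a sulfine (a thiocarbonyl oxide) to an alkene.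

The geometries come from B3LYP-D3(BJ)/def2-SVP: the saddle point and the minima on both sides were optimised there. At that saddle point the reacting atoms form a ring of five atoms, and its shape is exo. Every other level below is a single point on those geometries.

That leaves three questions. How high is the barrier at the level of the geometry? What does each other level give for this saddle point? And by how much does each differ from the geometry's own level?

One convention comes ahead of any energy: unless something else is named, an energy here is an electronic energy at B3LYP-D3(BJ)/def2-SVP in the gas phase, and a barrier is counted from the separated molecules.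

For the saddle point as optimised, the calculation gives a barrier of 8.8 kcal/mol in electronic energy above the separated molecules at B3LYP-D3(BJ)/def2-SVP in the gas phase. Now the single points. The opening one assigns the step a barrier of 14.1 kcal/mol in electronic energy above the separated molecules at M06-2X/6-311+G(d,p)//B3LYP-D3(BJ)/def2-SVP in the gas phase. The next brings a barrier of 20.2 kcal/mol in electronic energy above the separated molecules at M06-2X/def2-TZVP//B3LYP-D3(BJ)/def2-SVP in the gas phase. Another yields a barrier of 20.4 kcal/mol in electronic energy above the separated molecules at ωB97M-V/def2-TZVP//B3LYP-D3(BJ)/def2-SVP in the gas phase. The remaining one has a barrier of 16.3 kcal/mol in electronic energy above the separated molecules at ωB97X-D/6-311+G(d,p)//B3LYP-D3(BJ)/def2-SVP in the gas phase.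

What about the far end of the path, where the five-membered ring is complete? The optimised minima give a reaction energy of -42.0 kcal/mol in electronic energy between the separate, relaxed molecules of the two sides at B3LYP-D3(BJ)/def2-SVP in the gas phase. The single points, in the same order, start with a reaction energy of -45.7 kcal/mol in electronic energy between the separate, relaxed molecules of the two sides at M06-2X/6-311+G(d,p)//B3LYP-D3(BJ)/def2-SVP in the gas phase. Then comes a reaction energy of -34.3 kcal/mol in electronic energy between the separate, relaxed molecules of the two sides at M06-2X/def2-TZVP//B3LYP-D3(BJ)/def2-SVP in the gas phase. After it stands a reaction energy of -34.2 kcal/mol in electronic energy between the separate, relaxed molecules of the two sides at ωB97M-V/def2-TZVP//B3LYP-D3(BJ)/def2-SVP in the gas phase. The list closes with a reaction energy of -41.0 kcal/mol in electronic energy between the separate, relaxed molecules of the two sides at ωB97X-D/6-311+G(d,p)//B3LYP-D3(BJ)/def2-SVP in the gas phase.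

Now back to the saddle point, for the shifts, level by level. To begin, set against B3LYP-D3(BJ)/def2-SVP, M06-2X/6-311+G(d,p)//B3LYP-D3(BJ)/def2-SVP raises the barrier, counted from the separated molecules, by 5.3 kcal/mol, both in electronic energy in the gas phase. Next, set against B3LYP-D3(BJ)/def2-SVP, M06-2X/def2-TZVP//B3LYP-D3(BJ)/def2-SVP raises the barrier, counted from the separated molecules, by 11.4 kcal/mol, both in electronic energy in the gas phase. Then, set against B3LYP-D3(BJ)/def2-SVP, ωB97M-V/def2-TZVP//B3LYP-D3(BJ)/def2-SVP raises the barrier, counted from the separated molecules, by 11.6 kcal/mol, both in electronic energy in the gas phase. Finally, set against B3LYP-D3(BJ)/def2-SVP, ωB97X-D/6-311+G(d,p)//B3LYP-D3(BJ)/def2-SVP raises the barrier, counted from the separated molecules, by 7.5 kcal/mol, both in electronic energy in the gas phase.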